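`[Cu:2]<-1(<-[CH2:1]=[C:4]1(c1csc(CN[C@H]2[C@H](C)[C@@H]3C[C@H](C2)C3(C)C)c1)C)([B:3]1OCCO1)<-[C:5]1N(c2c(cc(cc2C)C)C)C=CN1c1c(C)cc(C)cc1C`

Both sides of this step keep the same frame: C4 carries a methyl group and a thiophene ring, that ring carries a side chain ending in a secondary amine on a bicyclic hydrocarbon group, B3 sits in a dioxaborolane ring, and C5 stays on Cu2.

`[Cu:2]<-1(<-[CH2:1]=[C:4]1(c1csc(CN[C@H]2[C@H](C)[C@@H]3C[C@H](C2)C3(C)C)c1)C)([B:3]1OCCO1)<-[C:5]1N(c2c(cc(cc2C)C)C)C=CN1c1c(C)cc(C)cc1C>>[Cu:2]([C@@:4](C)(c1csc(CN[C@H]2[C@@H]([C@H]3C(C)([C@@H](C2)C3)C)C)c1)[CH2:1][B:3]1OCCO1)<-[C:5]1N(C=CN1c1c(cc(C)cc1C)C)c1c(C)cc(cc1C)C`

An arrow in the drawing shows a ligand atom that lends electrons to the metal, and neighbouring carbons with arrows are held side-on as one unit. What happens here is an insertion of an alkene into a copper-boron bond that leaves copper on the inner carbon. The ligands of Cu2 at the start include a dimesityl imidazolylidene carbene and a boryl group. The alkene reaches Cu2 through C1 and C4, with C1 as its terminal methylene carbon and C4 as its fully substituted end. As the drawing has it, C1-B3 forms while Cu2-B3 and Cu2-C1 break. In the end drawing, C4 is a quaternary carbon bonded to Cu2, and C1 is a methylene carbon between C4 and B3. OrbMol v2 (a neural network potential) supplied energies and coordinates; OrbMol v2 imitates ωB97M-V/def2-TZVPD, and a small network trained at this level on like steps corrected geometries and energies alike.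

The drawing leaves several matters open. Does the other orientation of the alkene enter this account? The direction of addition was set by the drawing and not found by the calculation, and the direction with Cu2 on C1 is not part of this account. Does the amine or the thiophene ring take part? No other reactive group of the molecule was tried. Which spin state does the complex carry? All three points were computed as singlets. What of the steps on either side of this one? The earlier and later steps of the cycle were not computed.

The shape comes next, starting with the new link. How far apart do C1 and B3 stand at the transition state, and what do they reach at the end? The saddle-point length of C1-B3 is left out, as the method fixes it less well. C1-B3 is 1.56 Å in the second minimum. Does the metal let go of B3 and C1 before the saddle point? Cu2-B3 runs from 2.05 Å in the first minimum to 2.08 Å at the saddle point. In the first minimum Cu2-C1 is 2.06 Å, at the saddle point 2.00 Å, in the second minimum 2.97 Å. Does the metal keep its hold on the other alkene carbon along the way? Cu2-C4 moves from 2.18 Å in the first minimum to 2.03 Å at the saddle and to 1.97 Å in the second minimum. What happens to the link between the alkene carbons, drawn double at the start and single at the end? C4-C1 goes from 1.38 Å in the first minimum to 1.49 Å at the saddle and to 1.56 Å in the second minimum. And how does the carbene carbon sit on the metal across the three points? Cu2-C5 is 1.98 Å in the first minimum, 1.90 Å in the transition state and 1.93 Å in the second minimum.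

What remains is the energy of the passage, and where it ends. Gas-phase electronic energy is meant, measured from the starting minimum. The path from the first minimum crosses a saddle point 11.0 kcal/mol above the start. One starting conformer underlies the barrier. The second minimum sits 18.1 kcal/mol below the first. The electronic energies hold no zero-point energy.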